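The drawing comes before anything else: `FC(F)(F)[S@:3]([S:9][CH3:7])=[O:1]>>[CH2:7]=[S:9].FC(F)(F)[S:3][OH:1]`.

The forecaster pictured the sulfinyl oxygen O1 reaching across to pluck H7 from the methyl carbon C7. The forecaster reasoned that the S9-S3 bond would unravel in the same motion.

As drawn, from left to right, this step is a syn elimination of a thiosulfinate over five centres, giving a thiocarbonyl compound and a sulfenic acid.

I read the drawing and commit to what it shows. H7-O1 forms. H7-C7 breaks. S9-S3 breaks. C7-S9 rises to a double bond. S3-O1 drops to a single bond. The reacting atoms O1, S3, S9, C7 and H7 make a ring of five. The trifluoromethyl group stands on S3.

Now the forecaster's path to its guesses. The forecaster judged the methyl hydrogens to be weakly activated, so the C7 hydrogen should stretch away only as far as a transfer near its midpoint would ask. The forecaster reasoned that the trifluoromethyl group would weaken the sulfur-sulfur bond. It expected S9-S3 to stretch and stop short of full cleavage. It reasoned that the double bond between C7 and S9 would develop only as H7 departed. The forecaster argued that bond breaking and forming would be coupled. It judged that the products would not be strongly stabilised. The forecaster concluded that the transition state should sit near the middle of the path. The forecaster reasoned that the trifluoromethyl group would make O1 a poorer hydrogen acceptor. It argued that this oxygen and the five-atom ring should add to the cost of the climb.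

I turn to the calculation, one bond at a time. I begin with the carbon-hydrogen bond. How long is it at each end of the stretch? The optimised structures have H7-C7 at 1.10 Å at the reactant end of the path and H7-C7 at 1.39 Å at the transition state. The forecast of 1.40 Å for H7-C7 is 0.01 Å longer than the calculated value and counts as a hit.

H7 goes to O1. That contact stands with H7-O1 at 1.21 Å and H7-O1 at 0.98 Å at the product end of the path.

Next the sulfur-sulfur bond. Here I read S9-S3 at 2.19 Å at the reactant end of the path and S9-S3 at 2.59 Å at the transition state. The forecast of 2.60 Å for S9-S3 is 0.01 Å longer than the calculated value and counts as a hit.

The ring of five has a shape as well. Its atoms give an angle H7-C7-S9-S3 of -2° at the transition state.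

Lengths alone leave me short of a measure of bonding, so I take bond orders next. By bond order is meant the Wiberg bond order in the IAO basis, by charge the IAO charge, at B3LYP-D3(BJ)/def2-SVP. The three bonds that are drawn as changing stand at a bond order of 0.47 for H7-O1 at the transition state, a bond order of 0.42 for H7-C7 and a bond order of 0.39 for S9-S3. The bond order of H7-C7 at the transition state, 0.42, and that of S9-S3, 0.39, are about the same. The two bonds between heavy atoms come with a bond order of 1.43 for C7-S9 at the transition state and a bond order of 1.10 for S3-O1.

How far has each bond come? H7-O1 has made 56% of its change in bond order. H7-C7 has made 57% of its change in bond order. S9-S3 has made 55% of its change in bond order. The three forming and breaking bonds have made 56% of their change in bond order on average. Alongside these I put a synchronicity of 0.99 at the transition state.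

Where does the saddle point stand on the path? The blind forecast that the transition state would be central holds: the saddle point is central. H7-O1, H7-C7 and S9-S3 are about equally far along at the transition state. Along the path H7-C7 and H7-O1 change together. The path has a single stage.

What does the charge do on the sulfinyl pair? Oxygen gives O1 with a charge of -0.78 e at the reactant end of the path and O1 with a charge of -0.63 e at the transition state. Its sulfur gives S3 with a charge of 0.92 e at the reactant end of the path and S3 with a charge of 0.64 e at the transition state.

Energy is the last question. Unless something else is named, an energy here is a free energy (harmonic, 1 M) at ωB97M-V/def2-TZVP on geometries from B3LYP-D3(BJ)/def2-SVP in the gas phase, and a barrier is counted from the minimum at the reactant end of the path. The two ends of the path are separated by a reaction energy of 15.9 kcal/mol in free energy (harmonic, 1 M) between the minima at the two ends of the path at ωB97M-V/def2-TZVP//B3LYP-D3(BJ)/def2-SVP in the gas phase.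

I check the medium next. Going from the gas phase to a conductor-like polarizable continuum model of acetonitrile at B3LYP-D3(BJ)/def2-SVP, in electronic energy, raises the barrier, counted from the reactant at its lowest located minimum, by 1.1 kcal/mol. Going from the gas phase to a conductor-like polarizable continuum model of toluene at B3LYP-D3(BJ)/def2-SVP, in electronic energy, moves the barrier, counted from the reactant at its lowest located minimum, by 0.6 kcal/mol, which counts as about the same.

Now the climb itself. On the geometries optimised at B3LYP-D3(BJ)/def2-SVP, the saddle point's and those of the minima on both sides, the barrier in free energy (harmonic, 1 M) above the minimum at the reactant end of the path in the gas phase comes to 14.8 kcal/mol at B3LYP-D3(BJ)/def2-SVP, 19.9 kcal/mol at M06-2X/6-31G(d), 15.4 kcal/mol at PBE0-D3(BJ)/def2-SVP, 24.1 kcal/mol at PBE0-D3(BJ)/def2-TZVP and 26.3 kcal/mol at ωB97M-V/def2-TZVP.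

The blind forecast of 30.0 kcal/mol for the barrier in free energy (harmonic, 1 M) above the minimum at the reactant end of the path at ωB97M-V/def2-TZVP//B3LYP-D3(BJ)/def2-SVP in the gas phase lies 3.7 kcal/mol over the calculated value.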